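Student: What is on each side of this step, and which bonds are new or gone?

Tutor: Start with the groups at the reacting atoms of `C[C@H:6]1[CH:1]=[C:8](C(F)F)[CH2:5][N:9]=[N:2]1`: C6 carries a methyl group and one hydrogen, C5 is a methylene carbon, and C8, its neighbour in the ring, carries a difluoromethyl group. The step as drawn is `C[C@H:6]1[CH:1]=[C:8](C(F)F)[CH2:5][N:9]=[N:2]1>>C/[CH:6]=[CH:1]\[C:8](C(F)F)=[CH2:5].[N:9]#[N:2]`.

The step drawn here, read from left to right, is a retro-Diels-Alder loss of dinitrogen from a 3,6-dihydropyridazine to a diene.

On the left stands one molecule, a six-membered ring with two adjacent nitrogen atoms. That ring has two double bonds, one between N9 and N2 and one between C1 and C8. On the right stand two molecules, the open-chain diene `[CH2:5]=[C:8](/[CH:1]=[CH:6]\C)C(F)F` and dinitrogen `[N:9]#[N:2]`. Two bonds break, C6-N2 and C5-N9, and that frees both nitrogen atoms from carbon. Along the carbon chain the double bonds are redrawn: C6-C1 rises to a double bond, C8-C5 rises to a double bond, and C1-C8 drops to a single bond. N9-N2 rises to a triple bond in the free dinitrogen. The stereocentre at C6 is gone on the right side, where the diene is drawn with the methyl group and C8 cis across C6-C1.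

Throughout this class one molecule becomes two; each reaction energy is the difference between the separate, relaxed molecules of the two sides: what the product side has, less what the reactant side has; a single level serves throughout, B3LYP-D3(BJ)/def2-SVP in the gas phase, for geometries and harmonic frequencies too. This step has an electronic reaction energy of -27.8 kcal/mol; with zero-point energy it stands at -31.5 kcal/mol: a correction of -3.7 kcal/mol. Zero-point energy is what vibrations hold even at absolute zero; where one molecule splits, some of its vibrations turn into translation and rotation of the two parts, which takes from the product side's zero-point energy. For the 8,144 computed steps of whatever class in which one molecule becomes two, the largest with 24 non-hydrogen atoms, the corrections have their median at -3.8 kcal/mol; -5.0 kcal/mol to -2.4 kcal/mol holds four in five; for a step whose class is not counted, that gives: electronic reaction energy less 3.8 kcal/mol, margin 1.4 kcal/mol. Set apart as this class, 345 counted steps show a median correction of -4.0 kcal/mol, with -4.3 kcal/mol to -3.7 kcal/mol for four in five; this step's own correction lies at the upper end of that range. The reaction energy with zero-point energy of a further step of this class is estimated by its electronic reaction energy less 4.0 kcal/mol, the margin being 0.3 kcal/mol, as far as that range reaches from the median; neither margin says how accurate a reaction energy is at this level: each measures the spread of the correction. This step by the coarser rule: -31.6 kcal/mol, against -31.5 kcal/mol from the calculation, a gap of 0.1 kcal/mol, inside that rule's margin of 1.4 kcal/mol. The class's rule, worked likewise: -27.8 kcal/mol less 4.0 kcal/mol gives -31.8 kcal/mol, 0.3 kcal/mol from the computed -31.5 kcal/mol, inside the class's margin of 0.3 kcal/mol; the nearer estimate is the coarser one.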